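`Fc1ccccc1-[c:3]1[n:1][n:5][n:9](-c2ccccc2)[n:2]1`

Groups at the reacting atoms come up front in these notes. C3 carries an ortho-fluorophenyl group, and N9 carries an unsubstituted phenyl group. N1, N5 and N2 carry no substituent at all. The fluorine stands on the ring carbon right next to the one bonded to C3, and the other position next to that bond bears hydrogen.

The step as drawn: `Fc1ccccc1-[c:3]1[n:1][n:5][n:9](-c2ccccc2)[n:2]1>>Fc1ccccc1[C:3]#[N+:2][N-:9]c1ccccc1.[N:1]#[N:5]`.

As drawn, from left to right, this step is a loss of dinitrogen from a 2,5-disubstituted tetrazole to a nitrile imine.

Reactant first: `Fc1ccccc1-[c:3]1[n:1][n:5][n:9](-c2ccccc2)[n:2]1` is a single five-membered ring of one carbon and four nitrogens, with an aryl ring on each of two of its atoms. Going round the ring, the order is C3, N1, N5, N9, N2, and back to C3. C3 therefore has N1 and N2 as ring neighbours, while N9 has N5 and N2. N1 and N5 are the adjacent pair with no group on them.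

Two bonds break, C3-N1 and N9-N5. Those two cuts lift N1 and N5 out of the ring as one fragment, and the five-membered ring is gone. That fragment is `[N:1]#[N:5]`, where N5-N1 is a triple bond. The rest is the open chain `Fc1ccccc1[C:3]#[N+:2][N-:9]c1ccccc1`, one molecule in and two out. In that chain C3-N2 is drawn as a triple bond, N2 bears a formal positive charge and N9 a formal negative charge, neutral overall. Neither aryl ring has any bond that changes, as drawn.

Barriers from the reactant at its lowest located minimum, in electronic energy, in the gas phase, on geometries optimised at B3LYP-D3(BJ)/def2-SVP.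

37.7 kcal/mol at B3LYP-D3(BJ)/def2-SVP, 34.3 kcal/mol at B3LYP-D3(BJ)/def2-TZVP: this step's barrier moves by -3.4 kcal/mol between the two.

Among the 171 steps of its class computed alike the median move is -3.5 kcal/mol; between -3.8 kcal/mol and -3.1 kcal/mol lie eight of ten: this step lies inside that span.

For a next step of this class computed alike: add the class's median to the barrier at B3LYP-D3(BJ)/def2-SVP and allow for 0.4 kcal/mol: in eight of ten or more of these steps the sum lay that near the barrier at B3LYP-D3(BJ)/def2-TZVP.

For this step too the sum came within the allowance: 34.2 kcal/mol, 0.1 kcal/mol from its barrier at B3LYP-D3(BJ)/def2-TZVP; with nothing added the two barriers lie 3.4 kcal/mol apart; this step is one of the 171 steps counted.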